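`C[C:6](C)=[N+:1]=[N-:5].c1ccc(C[C:7]#[CH:8])nc1`

Notes to self, drawing first. Two bonds have to be made, C6-C8 and N5-C7, on the way through `C[C:6](C)=[N+:1]=[N-:5].c1ccc(C[C:7]#[CH:8])nc1>>C[C:6]1(C)[N:1]=[N:5][C:7](Cc2ccccn2)=[CH:8]1`. Every pair of atoms bonded on the left stays bonded on the right, so nothing has to break outright.

The step drawn here, read from left to right, is a 1,3-dipolar cycloaddition of a diazo compound to an alkyne.

In the left partner C6 carries two methyl groups and a double bond to N1; N1 carries the formal plus charge and a second double bond to N5; N5 is the terminal atom, with the formal minus charge. In the right partner C8 is the terminal carbon of the triple bond and bears the one hydrogen there. C7 is the inner carbon of that triple bond. It bears a methylene group, and the methylene group leads on to a pyridine ring at the carbon next to the ring nitrogen.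

The product holds a five-membered ring. Going round it, the atoms run C6, N1, N5, C7, C8 and back to C6. The two methyl groups stay on C6, and the methylene group stays on C7. C6-N1 drops to a single bond. C8-C7 is drawn triple on the left and double on the right, and N1-N5 is drawn double on both sides.

Convention for these notes: unless something else is named, barriers are counted from the complex of the two partners and given in electronic energy, in the gas phase, at B3LYP-D3(BJ)/def2-SVP. One more note: the bond orders are of Wiberg's kind, in the IAO basis.

Now along the path from the reactant end. The pairs to watch are C6 with C8 and N5 with C7: at 2% of the stretch of the path in which the bonds change, the electronic energy at B3LYP-D3(BJ)/def2-SVP in the gas phase is 8.1 kcal/mol above the complex of the two partners, with C6-C8 at 2.56 Å (bond order 0.07), N5-C7 at 2.64 Å (0.06).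

Where does the transition state lie? The transition state comes at 29% of the stretch of the path in which the bonds change.

How high is the barrier? The calculation gives a 13.6 kcal/mol barrier above the complex of the two partners, in electronic energy at B3LYP-D3(BJ)/def2-SVP in the gas phase, next to a 15.2 kcal/mol barrier above the complex of the two partners, in electronic energy at ωB97M-V/def2-TZVP//B3LYP-D3(BJ)/def2-SVP in the gas phase.

Taken as a pair, how far have the two forming bonds come at the transition state? At the transition state the two forming bonds stand, on average, at 25% of their change in bond order; under 40% counts as early and over 60% as late, so it is early; the per cent of the stretch measures something else, the place on the way.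

Now C6-C8 and N5-C7 again: at 97% of the stretch of the path in which the bonds change, the electronic energy at B3LYP-D3(BJ)/def2-SVP in the gas phase is 37.2 kcal/mol below the complex of the two partners, with C6-C8 at 1.55 Å (bond order 0.98), N5-C7 at 1.59 Å (0.95).

The point at 97% of that stretch is not the path's end: its energy stands 15.3 kcal/mol above the minimum at the product end of the path. The whole step comes with a reaction energy of -52.5 kcal/mol between the minima at the two ends of the path, in electronic energy at B3LYP-D3(BJ)/def2-SVP in the gas phase.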